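`Cl[C:5]#[N+:7][O-:1].C[C:3](C)=[N:9]CC#N`

Carbon C5 carries a chlorine atom and is joined by a triple bond to N7. N7 bears a formal positive charge and holds O1, which bears the formal negative charge, so C5 and O1 stand at the two ends of a chain of three atoms. In the other molecule, C3 carries two methyl groups and is joined by a double bond to N9. N9 carries a methylene group, and that methylene group bears a cyano group. The cyano group thus stands one carbon away from N9, and C3 has no hydrogen atom on it. The step as drawn is `Cl[C:5]#[N+:7][O-:1].C[C:3](C)=[N:9]CC#N>>C[C:3]1(C)[O:1][N:7]=[C:5](Cl)[N:9]1CC#N`. The step drawn here, read from left to right, is a 1,3-dipolar cycloaddition of a nitrile oxide to an imine.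

Two bonds form: C5-N9 joins the carbon end of the chain to the nitrogen of the other molecule, and O1-C3 joins the oxygen end to its carbon. N9-C3 drops to a single bond. C5-N7 is drawn triple on the left and double on the right, and O1-N7 is drawn single on both sides. The chlorine stays on C5, the two methyl groups stay on C3, and the methylene group stays on N9. The drawn product holds a five-membered ring.

For all that comes next, bond orders are Wiberg bond orders in the IAO basis. Barriers are counted from the complex of the two partners; unless something else is named they are given in electronic energy, in the gas phase, at B3LYP-D3(BJ)/def2-SVP. The path runs in one stage. Where does the transition state lie? The transition state comes at 22% of the stretch of the path in which the bonds change. How much of the change in bond order has been made at the transition state? The two forming bonds have made 20% of their change in bond order at the transition state, on average: by that measure (under 40% early, over 60% late) it is early; where it lies on the way, in per cent of the stretch, is another measure. How high is the barrier? The calculation gives a barrier in electronic energy above the complex of the two partners at B3LYP-D3(BJ)/def2-SVP in the gas phase that comes to 11.2 kcal/mol. Beside it stands a barrier in electronic energy above the complex of the two partners at ωB97M-V/def2-TZVP//B3LYP-D3(BJ)/def2-SVP in the gas phase that comes to 14.3 kcal/mol.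

The atoms to look at now are C5 and N9, then O1 and C3. 25% into the stretch of the path in which the bonds change, the electronic energy at B3LYP-D3(BJ)/def2-SVP in the gas phase stands at 11.1 kcal/mol above the complex of the two partners; C5-N9 is 2.04 Å long (bond order 0.33), O1-C3 is 2.49 Å long (0.15). Do C5-N9 and O1-C3 change together or one after the other? Along the path C5-N9 changes before O1-C3. In numbers, C5-N9 is half changed at 36% of the stretch of the path in which the bonds change, and O1-C3 is half changed at 62% of that stretch.

The same two pairs of atoms, C5 with N9 and O1 with C3, are the ones to read once more. 99% into the stretch of the path in which the bonds change, the electronic energy at B3LYP-D3(BJ)/def2-SVP in the gas phase stands at 36.7 kcal/mol below the complex of the two partners; C5-N9 is 1.42 Å long (bond order 1.03), O1-C3 is 1.48 Å long (0.88). The point at 99% of that stretch is not the path's end: its energy stands 4.8 kcal/mol above the minimum at the product end of the path. The computed step shows a reaction energy in electronic energy between the minima at the two ends of the path at B3LYP-D3(BJ)/def2-SVP in the gas phase that comes to -41.5 kcal/mol.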